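Question: for the cycloaddition `CC(=O)[CH:9]=[N+:2]=[N-:5].CS(=O)(=O)/[CH:8]=[CH:3]/C>>CC(=O)[C@@H:9]1[N:2]=[N:5][C@H:3](C)[C@H:8]1S(C)(=O)=O`, what does "the barrier" amount to, and how does the figure depend on the way it is quoted?

Start from the structures as drawn. In `CC(=O)[CH:9]=[N+:2]=[N-:5]`, C9 carries an acetyl group and is joined to N2, which bears the formal positive charge; N5 at the end bears the negative one. In `CS(=O)(=O)/[CH:8]=[CH:3]/C`, C8 carries the methylsulfonyl group and C3 a methyl group. In the product `CC(=O)[C@@H:9]1[N:2]=[N:5][C@H:3](C)[C@H:8]1S(C)(=O)=O`, C9-C8 forms and N5-C3 forms, so a ring closes. C9-N2 drops to a single bond, and C8-C3 drops to a single bond. At the transition state the reacting atoms form a ring of five atoms, with the acetyl carbonyl group s-cis to the C9-N2 bond.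

How high is the saddle point, and how does the figure change with the kind of energy and with the level of theory?

A convention comes in at this point: energies are given in electronic energy at ωB97M-V/def2-TZVP//B3LYP-D3(BJ)/def2-SVP in the gas phase, unless something else is named, and a barrier is counted from the separated molecules. On that footing the calculation finds a 13.6 kcal/mol barrier in electronic energy above the separated molecules at ωB97M-V/def2-TZVP//B3LYP-D3(BJ)/def2-SVP in the gas phase.

Now the kind of energy. Zero-point energy is the vibrational energy that a molecule keeps even in its lowest vibrational state. With it included, the result is a 15.4 kcal/mol barrier in electronic energy with zero-point energy above the separated molecules at ωB97M-V/def2-TZVP//B3LYP-D3(BJ)/def2-SVP in the gas phase. The thermal terms lead to a 14.5 kcal/mol barrier in enthalpy above the separated molecules at ωB97M-V/def2-TZVP//B3LYP-D3(BJ)/def2-SVP in the gas phase. For the size of that step at the level of the geometry, going from electronic energy to enthalpy at B3LYP-D3(BJ)/def2-SVP in the gas phase moves the barrier, counted from the separated molecules, by 1.0 kcal/mol, which counts as about the same. The free energy is next: going from electronic energy to free energy (harmonic, 1 atm) at B3LYP-D3(BJ)/def2-SVP in the gas phase raises the barrier, counted from the separated molecules, by 15.9 kcal/mol. The same saddle point then stands as a 29.5 kcal/mol barrier in free energy (harmonic, 1 atm) above the separated molecules at ωB97M-V/def2-TZVP//B3LYP-D3(BJ)/def2-SVP in the gas phase. Treating the low modes differently yields a 29.8 kcal/mol barrier in free energy (low modes after Grimme, 1 atm) above the separated molecules at ωB97M-V/def2-TZVP//B3LYP-D3(BJ)/def2-SVP in the gas phase. Changing the standard state of the harmonic value yields a 27.6 kcal/mol barrier in free energy (harmonic, 1 M) above the separated molecules at ωB97M-V/def2-TZVP//B3LYP-D3(BJ)/def2-SVP in the gas phase. With both changes made, the computed value is a 27.9 kcal/mol barrier in free energy (low modes after Grimme, 1 M) above the separated molecules at ωB97M-V/def2-TZVP//B3LYP-D3(BJ)/def2-SVP in the gas phase.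

Now the level of theory, on unchanged geometries. Side by side, the barrier in electronic energy above the separated molecules in the gas phase, always with the saddle point and the minima on both sides as optimised at B3LYP-D3(BJ)/def2-SVP, comes to 6.4 kcal/mol at B3LYP-D3(BJ)/def2-SVP, 13.3 kcal/mol at B3LYP-D3(BJ)/def2-TZVP, 11.4 kcal/mol at PBE0-D3(BJ)/def2-TZVP, 13.8 kcal/mol at ωB97X-D/6-311+G(d,p) and 13.6 kcal/mol at ωB97M-V/def2-TZVP. As for the shifts, set against B3LYP-D3(BJ)/def2-SVP, B3LYP-D3(BJ)/def2-TZVP//B3LYP-D3(BJ)/def2-SVP raises the barrier, counted from the separated molecules, by 6.9 kcal/mol, both in electronic energy in the gas phase. Likewise, set against B3LYP-D3(BJ)/def2-SVP, PBE0-D3(BJ)/def2-TZVP//B3LYP-D3(BJ)/def2-SVP raises the barrier, counted from the separated molecules, by 4.9 kcal/mol, both in electronic energy in the gas phase. Finally, set against B3LYP-D3(BJ)/def2-SVP, ωB97X-D/6-311+G(d,p)//B3LYP-D3(BJ)/def2-SVP raises the barrier, counted from the separated molecules, by 7.3 kcal/mol, both in electronic energy in the gas phase.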